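`C[SiH:3](C)[C@@H:8]1[CH:7]=[CH:5][CH:6]=[C:1]1c1ccc(Br)cc1`

Two bonds to silicon are at stake: Si3-C7 has to be made and Si3-C8 has to be broken. The step as drawn is `C[SiH:3](C)[C@@H:8]1[CH:7]=[CH:5][CH:6]=[C:1]1c1ccc(Br)cc1>>C[SiH:3](C)[C@H:7]1[CH:8]=[C:1](c2ccc(Br)cc2)[CH:6]=[CH:5]1`. As drawn, from left to right, this step is a [1,5]-sigmatropic shift of a silyl group around a cyclopentadiene ring.

The ring has five carbon atoms. In the reactant, C8 carries Si3 and one hydrogen, and its ring neighbours are C7 and C1. C1 carries the bromophenyl group. The drawn double bonds of the ring are C7-C5 and C6-C1, and C5-C6 joins them as a single bond. In the product, Si3 stands on C7, which keeps its one hydrogen, and C8 keeps its hydrogen too, so no hydrogen changes place. The drawing also asks for a new pattern in the ring: C8-C1 rises to a double bond, C5-C6 rises to a double bond, C7-C5 drops to a single bond and C6-C1 drops to a single bond. The silicon keeps its two methyl groups and its own hydrogen, and the bromophenyl group stays on C1. Silicon and aryl group begin on neighbouring carbons; in the product C8 stands between them. As someone who has to plan around this silicon group, I want two things from the calculation: how hard the move is, and what the bonds to silicon look like at the top.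

For the numbers, energies are given in electronic energy at B3LYP-D3(BJ)/def2-SVP in the gas phase, unless something else is named, and a barrier is counted from the minimum at the reactant end of the path. For the bonds, by bond order is meant the Wiberg bond order in the IAO basis, by charge the IAO charge.

The atoms to watch are Si3, C8 and C7: 24% into the stretch of the path in which the bonds change, the electronic energy at B3LYP-D3(BJ)/def2-SVP in the gas phase stands at 11.7 kcal/mol above the minimum at the reactant end of the path; Si3-C7 is 2.38 Å long (bond order 0.18), Si3-C8 is 2.04 Å long (0.62). Where does the transition state lie? The transition state lies at 43% of the stretch of the path in which the bonds change. Judged by how far the bond changes have come, the transition state is central. What do Si3-C7 and Si3-C8 look like there? 43% into the stretch of the path in which the bonds change, the electronic energy at B3LYP-D3(BJ)/def2-SVP in the gas phase stands at 15.0 kcal/mol above the minimum at the reactant end of the path; Si3-C7 is 2.18 Å long (bond order 0.40), Si3-C8 is 2.19 Å long (0.39).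

How high is that climb? The calculation gives a 15.0 kcal/mol barrier in electronic energy above the minimum at the reactant end of the path at B3LYP-D3(BJ)/def2-SVP in the gas phase. Beside it stands a 13.2 kcal/mol barrier in electronic energy above the minimum at the reactant end of the path at ωB97M-V/def2-TZVP//B3LYP-D3(BJ)/def2-SVP in the gas phase. The path runs in one stage.

Si3-C7 and Si3-C8 are the bonds to read once more: 74% into the stretch of the path in which the bonds change, the electronic energy at B3LYP-D3(BJ)/def2-SVP in the gas phase stands at 9.7 kcal/mol above the minimum at the reactant end of the path; Si3-C7 is 1.99 Å long (bond order 0.68), Si3-C8 is 2.50 Å long (0.11). At 74% of that stretch the path is not yet at its end: the energy there lies 7.7 kcal/mol above the minimum at the product end of the path. The step carries a 2.0 kcal/mol reaction energy in electronic energy between the minima at the two ends of the path at B3LYP-D3(BJ)/def2-SVP in the gas phase.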